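What has to happen to the bonds in `COC(=O)[C:7]1=[C:11](C=O)[C@@H:9]2[CH:6]=[CH:10][C@H:8]1[CH2:3][CH2:2]2>>COC(=O)[c:7]1[c:11](C=O)[cH:9][cH:6][cH:10][cH:8]1.[CH2:3]=[CH2:2]`?

Two bonds have to break, C9-C2 and C8-C3. The step drawn here, read from left to right, is a retro-Diels-Alder loss of an alkene from a bicyclooctadiene to an arene.

No bond has to be made between atoms that start apart. The reactant contains a ring of six carbons, running C7, C11, C9, C6, C10, C8 and back to C7. C8 and C9 are its two bridgeheads, spanned by a bridge of two methylene groups, C3 and C2, joined to each other. Each bridgehead carries one hydrogen, and C6 and C10 carry one hydrogen each. C7 bears the methyl ester group and C11 the formyl group. The product side holds two molecules. One is ethene, made of the former bridge, and in it C3-C2 rises to a double bond. The other is the six-membered ring as a benzene ring, with the ester and formyl groups on neighbouring carbons. In that ring C9-C11, C9-C6, C7-C8 and C8-C10 gain double-bond character. C11-C7 and C10-C6 are double in the reactant and benzene ring bonds in the product.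

By reaction energy is meant the difference between the separate, relaxed molecules of the two sides; both levels are run on one set of geometries, from B3LYP-D3(BJ)/def2-SVP; all energies are electronic energies in the gas phase. From B3LYP-D3(BJ)/def2-SVP to ωB97M-V/def2-TZVP this step's reaction energy goes from 2.6 kcal/mol to 5.6 kcal/mol: a shift of +3.0 kcal/mol. Among the 149 steps counted for this class, the median shift is +3.6 kcal/mol and eight of ten fall between +2.4 kcal/mol and +5.3 kcal/mol; this step, one of those counted, lies inside that span. For a further step of this class, its reaction energy at B3LYP-D3(BJ)/def2-SVP plus 3.6 kcal/mol stands for the one at ωB97M-V/def2-TZVP, give or take 1.7 kcal/mol, as far as that span reaches from the median; that margin is on the change of level alone. Worked on this step, 2.6 kcal/mol plus 3.6 kcal/mol makes 6.2 kcal/mol; the calculation at ωB97M-V/def2-TZVP has 5.6 kcal/mol; the two values lie 0.6 kcal/mol apart, inside the margin.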